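Question: how does the step `O=c1o[cH:5][cH:9][cH:7][c:6]1Cl.c1csc([C:4]#[CH:2])c1>>O=C1O[C@H:5]2[CH:9]=[CH:7][C@:6]1(Cl)[CH:2]=[C:4]2c1cccs1` run, which bonds change along the way, and how high is its barrier?

In the pyrone ring, C5 carries a hydrogen and stands next to the ring oxygen, while C6 carries the chlorine and stands next to the carbon of the lactone carbonyl. On the alkyne, C4 carries the thiophene ring and C2 carries a hydrogen. Two bonds form, C6-C2 and C5-C4. In the drawn product, C9-C5 and C6-C7 are single bonds and C7-C9 is a double bond. The lactone group links C5 and C6 there, and a double bond joins C2 and C4. The step drawn here, read from left to right, is a Diels-Alder reaction of a 2-pyrone with an alkyne.

From the structures one would expect a single closure with no intermediate, so the path should run in one stage. The forecaster mistook C5 for the electron-rich end of the ring and C6 for the electron-poor end; the ring oxygen and the carbonyl in fact polarize the diene the other way round. The forecaster reasoned that the thienyl group made C2 the nucleophilic end of the alkyne. It thought that C4 could hold the charge that built up. On the forecaster's reasoning, C2 should reach toward C6 first, and C5-C4 should trail. The forecaster argued that a reluctant alkyne and a ring that must give up stabilization would dictate the height of the barrier. The transition state should be central, with both bonds partly formed.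

The level is B3LYP-D3(BJ)/def2-SVP in the gas phase and the energies are given in electronic energy, unless something else is named; a barrier is counted from the complex of the two partners. Charges are IAO charges and bond orders are Wiberg bond orders in the IAO basis.

Start with the forming pair C6-C2 and C5-C4: at 26% of the stretch of the path in which the bonds change the electronic energy at B3LYP-D3(BJ)/def2-SVP in the gas phase is 24.3 kcal/mol above the complex of the two partners, with C6-C2 at 2.32 Å (bond order 0.18), C5-C4 at 2.41 Å (0.16).

Where does the transition state lie? The transition state lies at 42% of the stretch of the path in which the bonds change. The blind forecast that the transition state would be central does not hold: the two forming bonds have made 35% of their change in bond order at the transition state, on average: by that measure (under 40% early, over 60% late) it is early; where it lies on the way, in per cent of the stretch, is another measure.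

Do C6-C2 and C5-C4 change together or one after the other? The blind forecast that C6-C2 would change before C5-C4 along the path does not hold: along the path C6-C2 and C5-C4 change together. C6-C2 reaches half of its change at 52% of the stretch of the path in which the bonds change, and C5-C4 reaches half of its change at 53% of that stretch. The blind forecast that the path would run in one stage holds: the path has a single stage.

How high is the transition state? The calculation gives a barrier of 29.2 kcal/mol in electronic energy above the complex of the two partners at ωB97M-V/def2-TZVP//B3LYP-D3(BJ)/def2-SVP in the gas phase. The path's own figure is a barrier of 27.4 kcal/mol in electronic energy above the complex of the two partners at B3LYP-D3(BJ)/def2-SVP in the gas phase. As to the height of the climb, the blind forecast of 24.0 kcal/mol for the barrier in electronic energy above the complex of the two partners at B3LYP-D3(BJ)/def2-SVP in the gas phase was 3.4 kcal/mol too low.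

On the far side of the transition state, C6-C2 and C5-C4 are the bonds to read: at 99% of the stretch of the path in which the bonds change the electronic energy at B3LYP-D3(BJ)/def2-SVP in the gas phase is 13.1 kcal/mol below the complex of the two partners, with C6-C2 at 1.63 Å (bond order 0.92), C5-C4 at 1.61 Å (0.93). The point at 99% of that stretch is not the path's end: its energy stands 13.6 kcal/mol above the minimum at the product end of the path. The step has a reaction energy of -26.7 kcal/mol in electronic energy between the minima at the two ends of the path at B3LYP-D3(BJ)/def2-SVP in the gas phase.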